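The reacting atoms carry their groups in plain view in the drawing of this step: `[H]/N=[CH:3]\[N:7](N)[C:2](=C)[NH:4]C>>[H]/N=[CH:3]\[NH:4]C.C=[C:2]=[N:7]N`. The steps of one class all share one pattern of changing bonds between the same elements; in this step a carbon-nitrogen bond forms, two carbon-nitrogen bonds break and a carbon-nitrogen single bond becomes a double bond; the members are steps that start from one molecule, taken from a public data set and computed anew. For the class it counts which bonds change and which of them share an atom, nothing else in the molecule; no member has more than 10 non-hydrogen atoms.

What is the starting molecule? It is one open-chain molecule built around N7, and no atom carries a formal charge as drawn. N7 has three neighbours: an amino group, C3 and C2. C3 bears one hydrogen and a double bond to an imine nitrogen that carries a hydrogen of its own. C2 bears a methylene end through a double bond and is single-bonded to N4, which bears a methyl group and one hydrogen.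

Which bonds change? N4-C3 forms, and N7-C3 and N4-C2 break. N7-C2 rises to a double bond. At the saddle point the reacting atoms C2, C3, N4 and N7 form a ring of four atoms.

What comes apart? Two molecules leave the step: `[H]/N=[CH:3]\[NH:4]C`, an amidine in which C3 bears N4 in place of N7, and `C=[C:2]=[N:7]N`, in which C2 now bears two double bonds, to the methylene end and to N7.

On geometries from B3LYP-D3(BJ)/def2-SVP throughout: electronic energies in the gas phase, with barriers from the minimum at the reactant end of the path. -1.4 kcal/mol: by so much this step's barrier moves from B3LYP/def2-SVP, 71.1 kcal/mol, to B3LYP-D3(BJ)/def2-SVP, 69.7 kcal/mol. That move has a median of -0.7 kcal/mol in its class (162 steps computed alike) and runs from -1.6 kcal/mol to +0.2 kcal/mol in eight of ten: this step lies inside that span. The class moves by -0.7 kcal/mol in the median, by less than its allowance; on a single step the median may help or not; for a next step of this class computed alike, add the class's median to its barrier at B3LYP/def2-SVP and allow 0.9 kcal/mol either way for the barrier at B3LYP-D3(BJ)/def2-SVP: it held in eight of ten or more of these steps. With nothing added this step's barriers at B3LYP/def2-SVP and at B3LYP-D3(BJ)/def2-SVP lie 1.4 kcal/mol apart; the class's median added gives a sum of 70.4 kcal/mol, 0.7 kcal/mol away: within the allowance. The 162 steps counted include this step.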